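Problem. Consider the rearrangement `O=[C:1](O)[N:6](O)[C:3]12C[N:4]1C2>>O=[C:1](O)[N:4]1C[C:3](=[N:6]O)C1`, in which one molecule becomes one molecule. How high is the barrier, and how long are N4-C3, C1-N6 and N4-C1 at the transition state? On the convention wanted: unless something else is named, an energy here is an electronic energy at B3LYP-D3/TZVP in the gas phase, and a barrier is counted from the reactant as the data set optimised it on its own. The energies are the RGD1 data set's own, at B3LYP-D3/TZVP; the set assigned the saddle point to this reaction with a trained classifier and reports no path followed from it at a DFT level; bond orders and charges are ours, at B3LYP-D3(BJ)/def2-SVP on the data set's geometries. The data set lists this step in the opposite direction: the side told here as the reactant is the one that it lists as the product, and the barrier told here is counted from the data set's own energies of the saddle point and of that side.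

Solution. What has to be known at the start is what the drawn structures alone fix. In the reactant `O=[C:1](O)[N:6](O)[C:3]12C[N:4]1C2`, C3 and N4 are the two bridgehead atoms of a small bicycle, bonded to each other and bridged by two methylene groups. C3 also bears N6, which carries a hydroxyl group and the carboxyl carbon C1. In the product `O=[C:1](O)[N:4]1C[C:3](=[N:6]O)C1`, C1 sits on N4, N4 and C3 are members of one four-membered ring without a bond between them, and N6 is doubly bonded to C3. So N4-C3 breaks, C1-N6 breaks, N4-C1 forms, and C3-N6 rises to a double bond.

Which atoms must come close for this? C1, N6, C3 and N4 stand in a chain in the reactant, so a bond between the two outer atoms closes a ring of four reacting atoms at the saddle point.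

How would one judge the geometry from the structures alone? The forecaster reasoned that the lone pair on the bridgehead nitrogen is well placed to attack the carboxyl carbon. It reasoned that this carbon could become tetrahedral-like before the leaving nitrogen departs, so the new bond should be more advanced than the breaking acyl bond. The forming bond was therefore expected to be the shorter of the two.

Now the geometry itself. For the saddle point the calculation gives lengths of 1.70 Å for N4-C3 and 1.72 Å for C1-N6 and 1.71 Å for N4-C1 at the transition state. On the breaking acyl bond: the forecast of 1.90 Å for C1-N6 was 0.18 Å too long. On the forming bond: the forecast of 1.72 Å for N4-C1 was 0.01 Å too long, which counts as a hit. Set side by side, C1-N6 at the transition state, 1.72 Å, and N4-C1, 1.71 Å, are about the same.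

Lengths of different kinds of bond say only so much; what do the bond orders show? Here charges are IAO charges and bond orders are Wiberg bond orders in the IAO basis, at B3LYP-D3(BJ)/def2-SVP on the data set's geometries. The calculation gives N4-C1 with a bond order of 0.62 at the transition state, C1-N6 with a bond order of 0.60 and N4-C3 with a bond order of 0.54. The fourth bond of the ring appears as C3-N6 with a bond order of 1.14. On how far each has come: N4-C1 has made 54% of its change in bond order, and C1-N6 has made 49% of its change in bond order. For the bridgehead bond, N4-C3 has made 38% of its change in bond order. Over the set, the three forming and breaking bonds have made 47% of their change in bond order on average, and this is a central transition state.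

How high, then, is the barrier? The forecaster thought the cost should come from the four-membered arrangement and from a partial loss of conjugation at the carboxyl carbon. It reasoned that the opening of the bicycle and the nucleophilic bridgehead nitrogen would offset this cost. The calculation gives a barrier of 44.6 kcal/mol in electronic energy at B3LYP-D3/TZVP in the gas phase (above the reactant as the data set optimised it on its own). On the barrier: the blind forecast of 28.0 kcal/mol for the barrier in electronic energy at B3LYP-D3/TZVP in the gas phase (above the reactant as the data set optimised it on its own) was 16.6 kcal/mol too low.

What lies on the other side of the saddle point? The calculation gives a reaction energy in electronic energy at B3LYP-D3/TZVP in the gas phase (between the molecules of the two sides, each as the data set optimised it on its own) that comes to -42.0 kcal/mol. The back reaction faces an 86.6 kcal/mol reverse barrier in electronic energy at B3LYP-D3/TZVP in the gas phase (above the product as the data set optimised it on its own).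

Answer: a barrier of 44.6 kcal/mol in electronic energy at B3LYP-D3/TZVP in the gas phase (above the reactant as the data set optimised it on its own); N4-C3 at 1.70 Å and C1-N6 at 1.72 Å and N4-C1 at 1.71 Å at the transition state.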